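The bonds to be made and broken stand in the labels of `[C@H]1(N(c2ccnc([C@@H](C)[OH:9])n2)[C@@H](CN(c2nc(nc(n2)C)C)C1)C)C.CN(C)c1cc[n+:6](cc1)[C:5](=O)C.[C:1](C(C)C)(=O)[O-:8]>>Cc1nc(C)nc(N2C[C@H](C)N(c3ccnc(n3)[C@@H](C)[O:9][C:5](C)=O)[C@@H](C2)C)n1.[C:1]([OH:8])(C(C)C)=O.c1(N(C)C)cc[n:6]cc1`. O9-C5 and H9-O8 form; C5-N6 and O9-H9 break. In kind, the step is an acyl transfer from an acyl pyridinium ion to an alcohol, with a carboxylate taking the proton.

In the substrate, O9 is the hydroxyl oxygen and H9 its hydrogen; the carbon bearing O9 also carries a methyl group and a ring carbon flanked by two ring nitrogens. In the acetyl dimethylaminopyridinium, C5 is the carbonyl carbon of the acetyl group, with a methyl group beside it, and its bond to N6 joins it to the ring. N6 bears the plus sign as drawn, and a dimethylamino group stands on the ring carbon opposite N6. In the isobutyrate, O8 bears the minus sign as drawn, and C1 carries O8, a second oxygen and an isopropyl group. O9 exchanges H9 for C5, C5 exchanges N6 for O9, and H9 exchanges O9 for O8.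

What stands between these atoms at the saddle point? Is C5 nearer O9 or N6, and is H9 nearer O9 or O8? The transition state has lengths of 1.94 Å for O9-C5 and 1.27 Å for H9-O8 and 1.54 Å for C5-N6 and 1.16 Å for O9-H9. For comparison, the reactant has a C5-N6 length of 1.47 Å at the reactant end of the path and an O9-H9 distance of 0.99 Å at the path's reactant end. The product side has O9-C5 at 1.36 Å at the end of the path and an H9-O8 distance of 0.98 Å at the end of the path.

A second measure of these bonds is available: GFN2-xTB supplied the Wiberg bond orders. Among the forming bonds, the transition state shows an O9-C5 bond order of 0.32 at the saddle and an H9-O8 bond order of 0.36. Among the breaking bonds, it shows a C5-N6 bond order of 0.81 and an O9-H9 bond order of 0.45. The carboxylate group of the isobutyrate, whose O8 takes H9, shows a C1-O8 bond order of 1.37.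

How high does the energy stand at this saddle point, and what separates the reactants from the products? The neural network potential OrbMol v2 produced both energies and geometries. The potential imitates ωB97M-V with def2-TZVPD. The electronic energies were corrected by a small network trained on like steps at the potential's target DFT level. For the energies, counting starts at the reactant-side minimum, in gas-phase electronic energy; at the start of the path the molecules lie together as a single complex. The calculation yields a 7.2 kcal/mol barrier. The step as a whole carries a -17.2 kcal/mol reaction energy from one end of the path to the other, where the products remain together as one complex. The barrier starts from one conformer and arrangement of the partners, and a lower one is not ruled out. Zero-point energy is missing from the electronic energies, while a hydrogen moves in this step. At the end of this path the pyridine has left the carbon; a shallow tetrahedral adduct on the way is not ruled out at the reference level.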